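`[RhH2+:5]<-1<-2(<-[P:8](C)(C)CCC[P:4]2(C)C)(<-[OH:6]C)<-[CH:3](c2nc3ccc(cc3n2[O:7]CC=C)OC)=[CH2:1]1>>[RhH+:5]<-1(<-[OH:6]C)(<-[P:4](C)(C)CCC[P:8]1(C)C)[C@H:3]([CH3:1])c1nc2c(n1[O:7]CC=C)cc(cc2)OC`

I read the drawing from the far end. The allyl tail comes first: a terminal alkene, then a methylene group, then O7. O7 sits on a ring nitrogen, and that nitrogen belongs to the imidazole half of a benzimidazole. I cross the ring system. The benzene half carries a methoxy group, well away from my path. Between the ring nitrogens lies the carbon that carries C3. C3 bears a single hydrogen, C1 bears a pair, and a double bond joins them. Both carbons of this vinyl group lean side-on against Rh5, and I count them as a single hold. The allyl alkene at the far end has no contact with the metal. Now I am at Rh5. H5 sits on it as a hydride, and another hydride stays unlabelled.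

At the start Rh5 holds bis(dimethylphosphino)propane and methanol. The origin of both energies and geometries is OrbMol v2, a neural network potential. The whole is a singly charged cation, taken without a counterion. The drawing shows an insertion of an alkene into one rhodium-hydrogen bond of a cationic dihydride.

Which bonds change? C1-H5 forms while Rh5-H5 and Rh5-C1 turn into an agostic contact. Must the alkene turn first? The alkene starts lined up with the bond from Rh5 to H5, so no turn is in the barrier. In the end form C3 sits on Rh5 as an alkyl carbon with four different groups, and C1 is a methyl carbon carrying the former H5. Does Rh5 let go of H5 entirely? At the end H5 and C1 are held by Rh5 in an agostic contact that is not drawn. Does H6 on the methanol stay within reach of O7? The distance H6···O7 keeps the value 1.9 Å from start to end.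

Now I want the shape at the three points. I begin with the atoms that leave the metal. In the first minimum Rh5-H5 is 1.58 Å, at the saddle point 1.63 Å, in the second minimum 1.89 Å. The carbon side comes next. In the first minimum Rh5-C1 is 2.26 Å, at the saddle point 2.25 Å, in the second minimum 2.36 Å. Then I turn to the old alkene. In the first minimum C3-C1 is 1.38 Å, at the saddle point 1.42 Å, in the second minimum 1.50 Å. Now the new bond. C1-H5 is 1.18 Å in the second minimum. No length is given for C1-H5 at the saddle, where the method is less certain. I follow the carbon that stays on the metal. Rh5-C3 moves from 2.18 Å at the transition state to 2.08 Å in the second minimum. Last, I check the chelate. In the first minimum Rh5-P4 is 2.38 Å, at the saddle point 2.34 Å, in the second minimum 2.23 Å. Rh5-P8 moves from 2.26 Å in the first minimum to 2.29 Å at the transition state and to 2.34 Å in the second minimum.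

Energies now. OrbMol v2 imitates ωB97M-V/def2-TZVPD, and a small network taught at that level on similar steps corrected the electronic energies. Electronic energies contain no zero-point energy, while a hydrogen moves in this step. Barriers count from the first minimum, in gas-phase electronic energy. How tall is the step? I read a barrier that comes to 3.1 kcal/mol. The path was followed from one starting conformer. I also note a return barrier of 5.4 kcal/mol. Is the end form downhill? Counted from the start, the final form is 2.3 kcal/mol lower. What lies outside this walk? Forms with the ligands rearranged were not computed. The earlier and later steps of the cycle were not computed.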